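`C[C:9](O)=[O:5].C[C:6](C)=[CH2:1]`

Acetic acid carries a methyl group and a hydroxyl group on its carbonyl carbon C9, which is double-bonded to O5, and isobutene carries two methyl groups on C6, which is double-bonded to the methylene end C1: `C[C:9](O)=[O:5].C[C:6](C)=[CH2:1]>>C[C@@:9]1(O)[O:5][CH2:1][C:6]1(C)C`. The class of this step gathers steps that start from two molecules, drawn from a public data set and recomputed alike, in each of which, as here, a carbon-carbon bond forms, a carbon-oxygen bond forms, a carbon-carbon double bond becomes a single bond and a carbon-oxygen double bond becomes a single bond. For the class it counts which bonds change and which of them share an atom, nothing else in the molecules; no member has more than 10 non-hydrogen atoms. The carbonyl group and the alkene are the two reacting units, and each contributes two atoms. Two bonds form: C9-C6 joins the carbonyl carbon to the alkene carbon that bears the methyl groups, and O5-C1 joins the carbonyl oxygen to the methylene end. C6-C1 drops to a single bond, and C9-O5 drops to a single bond. At the saddle point the reacting atoms C9, O5, C1 and C6 form a ring of four atoms. The product contains a new four-membered ring of one oxygen and three carbons. In it C9 is a stereocentre as drawn, bearing the methyl group, the hydroxyl group, O5 and C6. C6 is a quaternary carbon bearing its two methyl groups, C9 and C1. C1 is a methylene group bonded to O5 and C6, and O5 is an ether oxygen bonded to C9 and C1. Both barriers are electronic energies in the gas phase, counted from the separated molecules, on geometries from B3LYP-D3(BJ)/def2-SVP. At B3LYP-D3(BJ)/def2-SVP this step's barrier is 62.8 kcal/mol, at ωB97M-V/def2-TZVP 65.3 kcal/mol: a move by +2.5 kcal/mol. The class's own record, 193 steps computed alike: a median move of +1.0 kcal/mol, eight of ten from -0.5 kcal/mol to +3.1 kcal/mol: this step lies inside that span. The class moves by +1.0 kcal/mol in the median, by less than its allowance; on a single step the median may help or not; the barrier at ωB97M-V/def2-TZVP of a next step computed alike is estimated by its barrier at B3LYP-D3(BJ)/def2-SVP with the class's median added, give or take 2.1 kcal/mol: it held in eight of ten or more of these steps. This step's own barriers, 62.8 kcal/mol at B3LYP-D3(BJ)/def2-SVP and 65.3 kcal/mol at ωB97M-V/def2-TZVP, differ by 2.5 kcal/mol; the sum with the median, 63.8 kcal/mol, is 1.5 kcal/mol off, within the allowance. This step is one of the 193 steps counted.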